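Take this step and read the drawing with me: `C[C@H:1]([O:2]N)[C@H:8](C)[NH2:9]>>C[C@@H:1]([NH2:9])[C@@H:8](C)[O:2]N`, where C1 carries a methyl group, one hydrogen and O2, whose nitrogen is a terminal amino group, and its neighbour C8 carries a methyl group, one hydrogen and the amino nitrogen N9. The steps classed with this one are steps that start from one molecule, taken from two public data sets and computed anew; they share one pattern of bonds with it: a carbon-nitrogen bond forms, a carbon-oxygen bond forms, a carbon-nitrogen bond breaks and a carbon-oxygen bond breaks. Membership goes by the changing bonds and by which of them share an atom, not by what else the molecule bears; the largest member has 10 non-hydrogen atoms. What is the molecule on the left? It is an open chain of four carbons, neutral as drawn, with C1 and C8 as its two inner carbons, each of them a stereocentre. Which atoms react? You need four of them: C1, O2, C8 and N9. What must break? C1-O2 is lost, and C8-N9 breaks. What must form? C1-N9 forms, and C8-O2 is a new bond. Where do you find those four atoms at the saddle point? There C1, O2, C8 and N9 form a ring of four atoms. And what is new in the product? C1 now bears N9 as its amino group, and C8 bears O2 with its terminal amino group, which makes the molecule on the right an isomer of the one on the left. Electronic energies in the gas phase, barriers from the minimum at the reactant end of the path; both levels on geometries from B3LYP-D3(BJ)/def2-SVP. This step's barrier reads 80.9 kcal/mol at M06-2X/def2-TZVP and 80.0 kcal/mol at ωB97M-V/def2-TZVP, a move by -0.9 kcal/mol. Its class, 107 steps computed alike, has a median of -2.1 kcal/mol for that change, with eight of ten from -3.6 kcal/mol to -0.8 kcal/mol: this step lies inside that span. Take the barrier at M06-2X/def2-TZVP of a next step computed alike and add the median of its class; the barrier at ωB97M-V/def2-TZVP should lie within 1.5 kcal/mol of that: of the steps counted, eight of ten or more bear that out. With nothing added this step's barriers at M06-2X/def2-TZVP and at ωB97M-V/def2-TZVP lie 0.9 kcal/mol apart; with the median added the sum reads 78.8 kcal/mol and misses by 1.2 kcal/mol: within the allowance; for this one step adding the median widens the miss. This step belongs to the 107 steps counted.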